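Here is the problem as it is set. Take the step `C[C@H:9]1[NH:5][C@H:4]1C#N>>C[CH2:9][NH:5][C+:4]=C=[N-]`. How high is the barrier above the reactant, and which of C4-H4 and C9-H4 is further along at the transition state? The saddle point and the energies at ωB97X-D3/def2-TZVP are those of the data set of Grambow, Pattanaik and Green: electronic energies in the gas phase, each side as the set optimised it. The set checked that the motion of the imaginary mode fits the bonds that change and reports no path followed down from the saddle point. Bond orders (Wiberg, IAO basis) and IAO charges are ours, at B3LYP-D3(BJ)/def2-SVP on the set's geometries, as is any energy named at that level.

Begin with the drawings. What do you see in the reactant? A three-membered ring of C9, N5 and C4, with a methyl group on C9 and a cyano group and H4 on C4. In the product the ring is gone. C9-C4 breaks, C4-H4 breaks and C9-H4 forms, so the former H4 sits on C9 in the product. The reacting atoms C9, C4 and H4 form a ring of three atoms at the transition state.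

What would you expect with no computer at hand? The forecaster reasoned that the product is a divalent carbon at C4 and expected it to be costly to make from a closed-shell amine. It reasoned that the ring bond would have to stretch while the hydrogen bridges two carbons, so the climb should exceed that of ordinary ring openings. The forecaster pictured a hydrogen close to shared and leaning toward its destination. It expected the ring bond to be opened enough that the ring is essentially gone, with the hydrogen still bridging.

Now the energies. The calculation gives a 77.6 kcal/mol barrier above the reactant. The blind forecast of 55.0 kcal/mol for the barrier was 22.6 kcal/mol too low. Across the step you have a reaction energy of 20.7 kcal/mol. The way back has a 56.9 kcal/mol reverse barrier above the product.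

Where is H4 at the saddle point? The optimised structure shows lengths of 1.18 Å for C9-H4 and 1.50 Å for C4-H4 and 1.86 Å for C9-C4 at the transition state. On the new bond to hydrogen: the forecast of 1.35 Å for C9-H4 was 0.17 Å too long. As for the ring bond, the forecast of 2.05 Å for C9-C4 was 0.19 Å too long.

How far has each bond to H4 come? In bond order, C9-H4 has made 68% of its change in bond order, and C4-H4 has made 73% of its change in bond order.

The answer: a barrier of 77.6 kcal/mol above the reactant at ωB97X-D3/def2-TZVP; C4-H4 and C9-H4 equally far along at the transition state.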